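`COC(=O)O[C:8](=[CH2:4])[CH2:6][O:2][C:7]#[N:5]>>COC(=O)O[C:8]([CH2:4][N:5]=[C:7]=[O:2])=[CH2:6]`

`C[Si](C)(C)[C:8](=[CH2:4])[CH2:6][O:2][C:7]#[N:5]>>C[Si](C)(C)[C:8]([CH2:4][N:5]=[C:7]=[O:2])=[CH2:6]`

As drawn, from left to right, either reaction is a [3,3]-sigmatropic rearrangement of an allylic cyanate or thiocyanate to an isocyanate or isothiocyanate.

The single change between the two structures is the group on C8: the methoxycarbonyloxy member has the methoxycarbonyloxy group there, bound to C8 through an oxygen atom, and the trimethylsilyl member has the trimethylsilyl group, bound to C8 through silicon. The remainder of the two reactants is identical. C8 is joined by a double bond to the methylene carbon C4 and by a single bond to the methylene carbon C6. C6 bears O2, and O2 bears the cyano group, in which C7 is triply bonded to N5. In both reactions N5-C4 forms and O2-C6 breaks, in the same step. As drawn, C8-C4 drops to a single bond, C6-C8 rises to a double bond, C7-O2 rises to a double bond, and N5-C7 goes from a triple to a double bond. The reacting atoms C4, C8, C6, O2, C7 and N5 form a ring of six atoms at the transition state. C8 keeps its three neighbours, and the varied group sits on this atom, directly bonded to C4 and C6, the two carbons at which a bond forms and a bond breaks. Each product is an allylic isocyanate, with nitrogen on the methylene carbon C4, C6 as the terminal methylene carbon, and O2 at the end of the chain.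

The level and the medium stay the same throughout: B3LYP-D3(BJ)/def2-SVP, in the gas phase; the geometries come from B3LYP-D3(BJ)/def2-SVP for both kinds of energy, the harmonic frequencies from the same level; a barrier means, for both members, the height above the reactant at its lowest located minimum; at 1.0 kcal/mol or less a gap counts as too close to call; a free energy here means 298.15 K and an ideal gas at 1 atm for every molecule.

For the methoxycarbonyloxy member the barrier in electronic energy is 18.9 kcal/mol, for the trimethylsilyl member it is 15.2 kcal/mol; the gap is 3.7 kcal/mol, and the lower barrier is the trimethylsilyl member's.

In free energy the barrier is 17.2 kcal/mol for the methoxycarbonyloxy member and 15.0 kcal/mol for the trimethylsilyl member: the two lie 2.2 kcal/mol apart, and the trimethylsilyl member has the lower barrier.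

The change from electronic energy to free energy moves the methoxycarbonyloxy member's barrier by -1.7 kcal/mol and the trimethylsilyl member's by -0.2 kcal/mol; the gap, the trimethylsilyl member's barrier less the methoxycarbonyloxy member's, goes from -3.7 kcal/mol to -2.2 kcal/mol: a move of 1.5 kcal/mol.

With 206 pairs of 148 reactions of this class counted, by size, the median move is 0.6 kcal/mol for a barrier and 0.4 kcal/mol for a gap, and eight gaps of ten move by 1.1 kcal/mol or less; the order that is called in electronic energy, in 141 pairs, stands in free energy in 125, is turned round in none and is too close to call in 16; the count holds this pair too.

Where a further pair of the class comes in, the gap in free energy is usually found within 1.1 kcal/mol of the gap in electronic energy; a single barrier moves further, though by less than twice as much: 0.6 kcal/mol in the median against 0.4 kcal/mol; how true the harmonic treatment is lies outside these numbers.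

Worked on this pair: a move of 1.5 kcal/mol, beyond the 1.1 kcal/mol that eight of ten keep; and the order stands: the lower barrier is the trimethylsilyl member's in electronic energy and in free energy.

How often such an estimate holds was counted on some computed cases of the class; for further cases it may hold less often.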